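`C[C:2]#[N+:6][CH2-:4].C[C:8](CC#N)=[CH2:1]>>C[C:2]1=[N:6][CH2:4][CH2:1][C@@:8]1(C)CC#N`

`C[C:2]#[N+:6][CH2-:4].C[C:8](Oc1ccccc1)=[CH2:1]>>C[C:2]1=[N:6][CH2:4][CH2:1][C@:8]1(C)Oc1ccccc1`

As drawn, from left to right, either reaction is a 1,3-dipolar cycloaddition of a nitrile ylide to an alkene.

The two structures differ in one group, the one on C8: the cyanomethyl member carries there a methylene linked to a cyano group, and the phenoxy member carries an oxygen linked to a benzene ring. This group sits directly on an atom that gains a bond. The ylide is the same molecule in both members: a methyl group stands on C2, N6 in the middle has a formal positive charge, and the methylene carbon C4 at the other end has a formal negative charge. Each partner is a terminal alkene, in which C8 also bears a methyl group and C1 is an unsubstituted methylene end. Two bonds form in each reaction, C2-C8 and C4-C1, and C8-C1 drops to a single bond. No two atoms joined in the reactants are parted in the products. Each product is a five-membered ring of C2, N6, C4, C1 and C8, in which a carbon-nitrogen double bond joins the ring nitrogen to the carbon bearing the ylide's methyl group. C8 is now a ring atom carrying its methyl group and the changed group.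

For either member a barrier is the height above the separated molecules; no structure is optimised anew for the other kind of energy: geometries and harmonic frequencies are those of B3LYP-D3(BJ)/def2-SVP; the numbers compared are barriers at B3LYP-D3(BJ)/def2-SVP in the gas phase; at 1.0 kcal/mol or less a gap counts as too close to call; for the free energies every molecule counts as an ideal gas at 1 atm and 298.15 K; the free energy, unlike the electronic energy, counts that two separate molecules give up free motion to reach one saddle point.

In electronic energy one finds a barrier of 2.5 kcal/mol for the cyanomethyl member and of 6.5 kcal/mol for the phenoxy member; between the two lies a gap of 4.0 kcal/mol, the cyanomethyl member being the lower.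

The cyanomethyl member's barrier stands at 15.8 kcal/mol and the phenoxy member's at 20.0 kcal/mol in free energy: the two lie 4.2 kcal/mol apart, and the cyanomethyl member has the lower barrier.

From electronic energy to free energy the cyanomethyl member's barrier moves by +13.3 kcal/mol and the phenoxy member's by +13.5 kcal/mol: the gap (the phenoxy member's barrier less the cyanomethyl member's) goes from +4.0 kcal/mol to +4.2 kcal/mol and so moves by 0.2 kcal/mol.

Taking the counted pairs of the class together, 84 pairs of 96 reactions, a gap moves by 0.3 kcal/mol in the median where a barrier moves by 13.1 kcal/mol (sizes alone), and by 0.7 kcal/mol or less in eight pairs of ten; of the 57 pairs with a called gap in electronic energy the order is the same in free energy for 55, the other way round for none and too close to call for 2; this pair is one of those counted.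

Should a further pair of this class come up, take the gap in electronic energy as the estimate of the gap in free energy, usually to within 0.7 kcal/mol; against a gap's 0.3 kcal/mol, a barrier's own median move is 13.1 kcal/mol: twice as much or more; these numbers are on the change of the kind of energy alone, not on how true the harmonic treatment is.

The gap of this pair moves by 0.2 kcal/mol, which lies within the 0.7 kcal/mol that covers eight cases of ten; the pair's order holds: the cyanomethyl member has the lower barrier in electronic energy and in free energy.

How often such an estimate holds was counted on some computed cases of the class; for further cases it may hold less often.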